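`Fc1ccc([C:3]#[N+:7][O-:5])cc1.C[C:1](C)=[CH2:6]>>C[C:1]1(C)[O:5][N:7]=[C:3](c2ccc(F)cc2)[CH2:6]1`

`Fc1ccc([C:3]#[N+:7][O-:5])cc1.C[C:1](Cl)=[CH2:6]>>C[C@:1]1(Cl)[O:5][N:7]=[C:3](c2ccc(F)cc2)[CH2:6]1`

The pair shown is made of two reactions of a single class: each time, from left to right as drawn, a 1,3-dipolar cycloaddition of a nitrile oxide to an alkene.

One group is swapped between these two drawings: one of the two methyl groups on C1 in the methyl member is a chlorine atom in the chloro member. The left-hand side of each reaction holds two molecules. One is the same nitrile oxide in both, with its para-fluorophenyl ring on C3 and the atoms running C3, N7, O5. The other is an alkene, with a methylene carbon C6 double-bonded to C1. The right-hand side of each holds one molecule, built around a five-membered ring of C1, O5, N7, C3 and C6. Two bonds form in both members: C3-C6 and O5-C1. C3-N7 drops to a double bond, and C6-C1 drops to a single bond. The formal charges on N7 and O5 are gone. The changed group sits directly on C1, an atom whose bonds change: on the left-hand side C1 is an alkene carbon, and on the right-hand side it is the ring carbon bonded to O5. In the chloro member's product, C1 carries four different groups, and the drawing gives it one configuration.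

Only the level changes; the reaction energies stay electronic and in the gas phase; lower means more negative or less positive, and a lower member is named only where the two differ by more than 1.0 kcal/mol; a reaction energy is, for both members, the difference between the separate, relaxed molecules of the two sides, left-hand side subtracted from right-hand side; the same structures, those optimised at B3LYP-D3(BJ)/def2-SVP, are used at both levels. At M06-2X/def2-TZVP, -48.6 kcal/mol is computed as the reaction energy of the methyl member, -49.2 kcal/mol as that of the chloro member: too close to call, the difference being 0.6 kcal/mol. The reaction energies at ωB97M-V/def2-TZVP are -52.7 kcal/mol (the methyl member) and -53.8 kcal/mol (the chloro member): the chloro member is lower in reaction energy by 1.1 kcal/mol. The chloro member's reaction energy less the methyl member's equals the energy of an exchange on paper, in which the chloro member's reaction runs forwards and the methyl member's backwards. On going from M06-2X/def2-TZVP to ωB97M-V/def2-TZVP the reaction energy of the methyl member shifts by -4.1 kcal/mol, the one of the chloro member by -4.6 kcal/mol; the difference reads -0.6 kcal/mol at M06-2X/def2-TZVP and -1.1 kcal/mol at ωB97M-V/def2-TZVP and so changes by 0.5 kcal/mol. In this class, where 865 pairs of 961 reactions are counted, by size, reaction energies shift by 4.3 kcal/mol in the median and differences change by 0.3 kcal/mol; eight in ten differences change by no more than 0.7 kcal/mol; a lower member is named at M06-2X/def2-TZVP in 595 pairs; at ωB97M-V/def2-TZVP that member stays lower in 561, gives way in none, and the call is too close in 34; the pairs counted for the class include this pair. On a further pair from this class, the difference at M06-2X/def2-TZVP is kept as the estimate at ωB97M-V/def2-TZVP, with 0.7 kcal/mol either way covering eight cases out of ten; the ranking is kept in 561 of 595 ranked pairs; one reaction energy alone shifts by 4.3 kcal/mol in the median, at least double the 0.3 kcal/mol of a difference; whether either level is right in itself, these counts do not say. This pair's own difference changes by 0.5 kcal/mol between the two settings, within the rule's 0.7 kcal/mol; no ranking can be given at M06-2X/def2-TZVP; at ωB97M-V/def2-TZVP the chloro member is the lower.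

How often such an estimate holds was counted on some computed cases of the class; for further cases it may hold less often.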